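What is the barrier of the step `Clc1ccc(/[CH:3]=[S+:1]/[O-:8])cc1.CC(=O)[C:5]#[CH:2]>>CC(=O)[C:5]1=[CH:2][C@H:3](c2ccc(Cl)cc2)[S:1][O:8]1`, and how does its value change with the starting point of the count, the level of theory and the medium?

On the left, C3 carries one hydrogen and a chlorophenyl ring and stands double-bonded to S1. S1 carries the formal positive charge and O8 the formal negative one. In the alkyne, C2 carries one hydrogen and C5 carries the acetyl group. C3-C2 and O8-C5 form as new bonds, and a five-membered ring of C3, C2, C5, O8 and S1 closes in the product. C3-S1 drops to a single bond in that ring.

The step drawn here, read from left to right, is a 1,3-dipolar cycloaddition of a sulfine (a thiocarbonyl oxide) to an alkyne.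

The forecaster reasoned that the acetyl group polarizes the triple bond. It reasoned that C2 should receive the nucleophilic carbon and that C5 should accept the electronegative end. The forecaster argued that the lost carbon-sulfur and carbon-carbon pi bonding and the distortion of both fragments should be repaid only in part at the transition state.

The forecaster judged that trading a triple bond for a double bond and two new sigma bonds should make the reaction exothermic. It reasoned that the weak sulfur-oxygen single bond of the product and the surrendered charge separation of the sulfine should temper that release.

Any height needs a convention, and here barriers are counted from the separated molecules; unless something else is named they are given in electronic energy, in the gas phase, at ωB97M-V/def2-TZVP//B3LYP-D3(BJ)/def2-SVP. The calculation arrives at a barrier in electronic energy above the separated molecules at ωB97M-V/def2-TZVP//B3LYP-D3(BJ)/def2-SVP in the gas phase that comes to 15.3 kcal/mol. The blind forecast of 19.0 kcal/mol for the barrier in electronic energy above the separated molecules at ωB97M-V/def2-TZVP//B3LYP-D3(BJ)/def2-SVP in the gas phase lies 3.7 kcal/mol over the calculated value.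

The reactant end of the path is a minimum of its own, where the two partners lie as a complex. That starting point carries a barrier in electronic energy above the complex of the two partners at ωB97M-V/def2-TZVP//B3LYP-D3(BJ)/def2-SVP in the gas phase that comes to 20.3 kcal/mol. Counted from the complex of the two partners the barrier in electronic energy at B3LYP-D3(BJ)/def2-SVP in the gas phase is 7.7 kcal/mol higher than counted from the separated molecules. Keep basis-set superposition in mind: with a double-zeta basis, partners that sit close use each other's basis functions, so the complex and the saddle point both come out a few kcal/mol too low relative to the separated molecules.

The next variable is the level of theory, and keeping the structures of the saddle point and of the minima on both sides as B3LYP-D3(BJ)/def2-SVP gave them, the barrier in electronic energy above the separated molecules in the gas phase is 5.6 kcal/mol at B3LYP-D3(BJ)/def2-SVP, 12.6 kcal/mol at B3LYP/6-31G(d), 10.6 kcal/mol at M06-2X/6-311+G(d,p) and 15.3 kcal/mol at ωB97M-V/def2-TZVP. Two of those values also stand as shifts from the level that supplied the geometries. In electronic energy in the gas phase, the change from B3LYP-D3(BJ)/def2-SVP to B3LYP/6-31G(d)//B3LYP-D3(BJ)/def2-SVP raises the barrier, counted from the separated molecules, by 7.0 kcal/mol. Next, in electronic energy in the gas phase, the change from B3LYP-D3(BJ)/def2-SVP to M06-2X/6-311+G(d,p)//B3LYP-D3(BJ)/def2-SVP raises the barrier, counted from the separated molecules, by 5.0 kcal/mol.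

Last come the continuum media, two models for each of two solvents. Going from the gas phase to a conductor-like polarizable continuum model of acetonitrile at B3LYP-D3(BJ)/def2-SVP, in electronic energy, raises the barrier, counted from the separated molecules, by 2.6 kcal/mol, and going from the gas phase to the SMD (solvation model based on density) continuum model of acetonitrile at B3LYP-D3(BJ)/def2-SVP, in electronic energy, raises the barrier, counted from the separated molecules, by 2.0 kcal/mol. The second solvent comes next: going from the gas phase to a conductor-like polarizable continuum model of toluene at B3LYP-D3(BJ)/def2-SVP, in electronic energy, raises the barrier, counted from the separated molecules, by 1.5 kcal/mol, and going from the gas phase to the SMD (solvation model based on density) continuum model of toluene at B3LYP-D3(BJ)/def2-SVP, in electronic energy, raises the barrier, counted from the separated molecules, by 1.3 kcal/mol.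

The step leads to the ring `CC(=O)C1=C[C@H](c2ccc(Cl)cc2)SO1`. The step has a -55.7 kcal/mol reaction energy in electronic energy between the separate, relaxed molecules of the two sides at ωB97M-V/def2-TZVP//B3LYP-D3(BJ)/def2-SVP in the gas phase. The blind forecast of -36.0 kcal/mol for the reaction energy in electronic energy between the separate, relaxed molecules of the two sides at ωB97M-V/def2-TZVP//B3LYP-D3(BJ)/def2-SVP in the gas phase lies 19.7 kcal/mol over the calculated value. The path shows a -50.7 kcal/mol reaction energy in electronic energy between the minima at the two ends of the path at ωB97M-V/def2-TZVP//B3LYP-D3(BJ)/def2-SVP in the gas phase. It also shows a -58.6 kcal/mol reaction energy in electronic energy between the minima at the two ends of the path at B3LYP-D3(BJ)/def2-SVP in the gas phase.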